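What does this borane do to this alkyne, bond by bond?

Let us start with the groups on the reacting atoms, as the drawing has them: `CC(C)(c1ccco1)[C:7]#[CH:4].C[BH:8]C>>CC(C)(c1ccco1)/[CH:7]=[CH:4]/[B:8](C)C`. The step drawn here, read from left to right, is a hydroboration of an alkyne by a free monomeric borane, boron and hydrogen adding to one side over four centres.

On the left stand two molecules. One is a terminal alkyne: C4 carries one hydrogen, and C7 carries a carbon that bears two methyl groups and a furan ring, a five-membered ring with one oxygen, joined through the ring carbon next to that oxygen. The other is dimethylborane, in which B8 carries two methyl groups and H8. On the right stands one molecule, an alkenylborane. Its C4 carries B8 and the hydrogen from the alkyne, and its C7 carries the former H8 and the carbon with the furan ring. B8 and that carbon are drawn on opposite sides of the double bond. Boron in this product carries three carbons: its two methyl groups and C4.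

Now the bonds. C4-B8 is a new bond. C7-H8 is a new bond as well. B8-H8 is lost: H8 passes from B8 to C7. C4-C7, a triple bond in the alkyne, drops to a double bond.

Reaction energies are differences between the separate, relaxed molecules of the two sides; electronic energies in the gas phase are used throughout; both levels are run on one set of geometries, from B3LYP-D3(BJ)/def2-SVP. From B3LYP-D3(BJ)/def2-SVP to ωB97M-V/def2-TZVP this step's reaction energy goes from -54.9 kcal/mol to -51.4 kcal/mol: the reaction energy shifts by +3.5 kcal/mol. Among the 104 steps counted for this class, the same change of level shifts the reaction energy by +3.6 kcal/mol in the median, by +2.8 kcal/mol to +4.4 kcal/mol in eight of ten; among those counted, this step lies inside that span. For a further step in this class, add 3.6 kcal/mol to its reaction energy at B3LYP-D3(BJ)/def2-SVP to estimate the one at ωB97M-V/def2-TZVP, allowing 0.8 kcal/mol, that span's farthest reach from its median; the margin tells how well the one level can stand in for the other in this class, not how accurate either is. This step by the rule: -54.9 kcal/mol plus 3.6 kcal/mol comes to -51.3 kcal/mol, where ωB97M-V/def2-TZVP gives -51.4 kcal/mol, 0.1 kcal/mol away, inside the margin.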